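We stand at the reactant end of the path, with this structure on the board: `C[C:4]([CH3:8])=[C:3](C)[CH-:6][N+:5]#[C:2]C1CC1`. Let us walk along it atom by atom. C6 bears the minus sign and N5 the plus sign. N5 is triply bonded to C2, and C2 carries the cyclopropyl ring. On the other side of C6 stands C3, with a methyl group of its own, and C3 is double-bonded to C4. C4 holds two methyl groups; one of them is C8, and H8 is one of its three hydrogens.

The whole change that we want to follow is `C[C:4]([CH3:8])=[C:3](C)[CH-:6][N+:5]#[C:2]C1CC1>>C[C:4](=[CH2:8])/[C:3](C)=[CH:6]\[N:5]=[CH:2]\C1CC1`.

As drawn, from left to right, this step is a [1,6] shift of hydrogen from a methyl group, cis to the dipole on the far carbon of the vinyl group, to the nitrile carbon of a C-vinyl nitrile ylide, giving a 2-azatriene.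

Reading across the arrow, H8 leaves C8 and ends up on C2. So H8-C8 breaks and H8-C2 forms, and these are the two bonds that the drawing marks as breaking and forming. The atoms between them are rewritten as well: C8-C4 rises to a double bond, C3-C6 rises to a double bond, C4-C3 drops to a single bond and N5-C2 drops from a triple to a double bond. On the right of the arrow, C8 is a methylene end on C4, and C2 bears the former H8 beside the cyclopropyl ring.

What we want now is the path that runs between these two drawings, and we fix our terms on the board for it. Here the level is B3LYP-D3(BJ)/def2-SVP in the gas phase, energies are told in electronic energy and a barrier is measured from the minimum at the reactant end of the path, save where something else is named. The bond orders are of Wiberg's kind, in the IAO basis and the charges are IAO charges.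

Take H8 with its two carbons, C8 and C2: the point at 5% of the stretch of the path in which the bonds change has an electronic energy at B3LYP-D3(BJ)/def2-SVP in the gas phase of 4.3 kcal/mol above the minimum at the reactant end of the path, with 2.07 Å for H8-C2 (bond order 0.06), 1.12 Å for H8-C8 (0.89).

Where on the way from C8 to C2 does H8 meet the transition state? The transition state is reached at 58% of the stretch of the path in which the bonds change.

How much of their change in bond order have H8-C8 and H8-C2 made at that saddle point? The two forming and breaking bonds have made 41% of their change in bond order at the transition state, on average: by that measure (under 40% early, over 60% late) it is central; where it lies on the way, in per cent of the stretch, is another measure.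

How high is the climb to that saddle point, with H8 between C8 and C2? The climb comes out as a barrier of 9.4 kcal/mol in electronic energy above the minimum at the reactant end of the path at B3LYP-D3(BJ)/def2-SVP in the gas phase. Beside it stands a barrier of 13.1 kcal/mol in electronic energy above the minimum at the reactant end of the path at ωB97M-V/def2-TZVP//B3LYP-D3(BJ)/def2-SVP in the gas phase.

Along the path the bonds change in one stage.

We return to H8-C2 and H8-C8: the point at 100% of the stretch of the path in which the bonds change has an electronic energy at B3LYP-D3(BJ)/def2-SVP in the gas phase of 6.2 kcal/mol below the minimum at the reactant end of the path, with 1.10 Å for H8-C2 (bond order 0.87), 2.03 Å for H8-C8 (0.04).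

From the point at 100% of that stretch the energy has 13.8 kcal/mol yet to fall to the minimum at the product end of the path. The step has a reaction energy that comes to -20.0 kcal/mol in electronic energy between the minima at the two ends of the path at B3LYP-D3(BJ)/def2-SVP in the gas phase.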